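`N#Cc1ccc([N:1]=[N+:6]=[N-:2])cc1.COC[CH:7]=[CH2:3]>>COC[C@@H:7]1[N:1](c2ccc(C#N)cc2)[N:6]=[N:2][CH2:3]1`

`CC(C)(C)[N:1]=[N+:6]=[N-:2].COC[CH:7]=[CH2:3]>>COC[C@H:7]1[N:1](C(C)(C)C)[N:6]=[N:2][CH2:3]1`

The two reactions drawn here belong to one class: read from left to right, each is a 1,3-dipolar cycloaddition of an azide to an alkene.

The single change between the two structures is the group on N1 of the azide: an aryl ring in the 4-cyanophenyl member, a tertiary alkyl group in the tert-butyl member. In the 4-cyanophenyl member, N1 is attached to a carbon of a benzene ring, and the cyano group stands para to that attachment. In the tert-butyl member, N1 is attached to a quaternary carbon that carries three methyl groups. The rest of the drawing is common to both reactions. The azide is a chain of three nitrogens, N1, N6 and N2, with a formal positive charge on N6 and a formal negative charge on N2. The alkene partner is allyl methyl ether: C3 is its terminal methylene end, and C7 carries the methoxymethyl group. Two bonds form in each reaction, N1-C7 and N2-C3, and no bond is drawn as breaking. N1-N6 drops to a single bond, and C7-C3 drops to a single bond. The varied group thus sits directly on an atom that takes on a new bond. Each product is a neutral triazoline, a five-membered ring of N1, N6, N2, C3 and C7, with a double bond between N6 and N2, the varied group on N1 and the methoxymethyl group on C7.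

A barrier means, for both members, the height above the separated molecules; the geometries come from B3LYP-D3(BJ)/def2-SVP for both levels; at 1.0 kcal/mol or less a gap counts as too close to call; electronic energy and the gas phase apply to every barrier here.

The 4-cyanophenyl member's barrier stands at 9.7 kcal/mol and the tert-butyl member's at 12.3 kcal/mol at B3LYP-D3(BJ)/def2-SVP; the 4-cyanophenyl member's is the lower by 2.6 kcal/mol.

The barriers at ωB97M-V/def2-TZVP are 16.2 kcal/mol for the 4-cyanophenyl member and 19.5 kcal/mol for the tert-butyl member; the gap is 3.3 kcal/mol, and the lower barrier is the 4-cyanophenyl member's.

Going from B3LYP-D3(BJ)/def2-SVP to ωB97M-V/def2-TZVP, the barrier of the 4-cyanophenyl member moves by +6.5 kcal/mol, that of the tert-butyl member by +7.2 kcal/mol; the tert-butyl member's barrier less the 4-cyanophenyl member's makes a gap of +2.6 kcal/mol before the change and of +3.3 kcal/mol after, a move of 0.7 kcal/mol.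

Among 490 counted pairs that 505 reactions of the class form, a single barrier moves by a median of 6.2 kcal/mol, the gap of a pair by a median of 0.4 kcal/mol, signs left aside; eight of ten gaps stay within 0.8 kcal/mol; among the 278 pairs with a called gap at B3LYP-D3(BJ)/def2-SVP the order is the same at ωB97M-V/def2-TZVP for 240, the other way round for none and too close to call for 38; this pair is one of those counted.

With a further pair of the class in view, the gap at ωB97M-V/def2-TZVP is usually found within 0.8 kcal/mol of the gap at B3LYP-D3(BJ)/def2-SVP; against a gap's 0.4 kcal/mol, a barrier's own median move is 6.2 kcal/mol: twice as much or more; what is counted is what the change of level does to a pair's gap, not the error of either level.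

This pair's own move of the gap, 0.7 kcal/mol, lies within the 0.8 kcal/mol that covers eight cases of ten; the pair's order holds: the 4-cyanophenyl member has the lower barrier at B3LYP-D3(BJ)/def2-SVP and at ωB97M-V/def2-TZVP.

How often such an estimate holds was counted on some computed cases of the class; for further cases it may hold less often.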